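At the reactant end of the path stand the two partners, the nitrone `C=C/[CH:6]=[N+:9](/C)[O-:5]` and the imine `C/[CH:8]=[N:1]/C`. In the nitrone, C6 carries a vinyl group and a hydrogen and is double-bonded to N9. N9 bears a methyl group and O5, and it holds the formal positive charge, while the formal negative charge sits on O5. The three atoms C6, N9 and O5 make up the dipole. In the imine, C8 carries a methyl group and a hydrogen and is double-bonded to N1, which bears a methyl group of its own. The drawn step reads `C=C/[CH:6]=[N+:9](/C)[O-:5].C/[CH:8]=[N:1]/C>>C=C[C@H:6]1[N:9](C)[O:5][N:1](C)[C@H:8]1C`.

The step drawn here, read from left to right, is a 1,3-dipolar cycloaddition of a nitrone to an imine. This way round is computed here as a rival to the other one; whether partners of these two kinds take it in an experiment is not said here.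

Read off the drawing, two bonds form, C6-C8 and O5-N1. C6-N9 drops to a single bond. C8-N1 drops to a single bond too. N9-O5 is drawn as a single bond on both sides. The atoms C6, N9, O5, N1 and C8 close into a ring of five atoms, with the vinyl group still on C6 and the methyl group still on C8. The drawn product is `C=C[C@@H:6]1[C@H:8](C)[N:1](C)[O:5][N:9]1C`, with C6 and C8 each a stereocentre. The transition state on this path is the exo one, and its reacting atoms form a ring of five atoms.

Following these atoms along the path takes two conventions. Barriers are counted from the complex of the two partners; unless something else is named they are given in electronic energy, in the gas phase, at B3LYP-D3(BJ)/def2-SVP. For the changing bonds, the bond orders are of Wiberg's kind, in the IAO basis. Along the path the bonds change in one stage.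

The atom pairs to watch are C6 with C8 and O5 with N1, the two pairs that are bonded in the ring. How far apart do they stand, and at what energy, at a point on the climb? 24% into the stretch of the path in which the bonds change, the electronic energy at B3LYP-D3(BJ)/def2-SVP in the gas phase stands at 24.8 kcal/mol above the complex of the two partners; C6-C8 is 2.35 Å long (bond order 0.14), O5-N1 is 2.34 Å long (0.11).

Where does the transition state lie? The transition state comes at 56% of the stretch of the path in which the bonds change.

How high is the barrier? The calculation gives a 37.1 kcal/mol barrier in electronic energy above the complex of the two partners at B3LYP-D3(BJ)/def2-SVP in the gas phase. Beside it stands a 39.0 kcal/mol barrier in electronic energy above the complex of the two partners at ωB97M-V/def2-TZVP//B3LYP-D3(BJ)/def2-SVP in the gas phase.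

How far has the change in bond order gone at the transition state? The two forming bonds have made 51% of their change in bond order at the transition state, on average: by that measure (under 40% early, over 60% late) it is central; where it lies on the way, in per cent of the stretch, is another measure.

How long are C6-C8 and O5-N1 at that saddle point? 56% into the stretch of the path in which the bonds change, the electronic energy at B3LYP-D3(BJ)/def2-SVP in the gas phase stands at 37.1 kcal/mol above the complex of the two partners; C6-C8 is 1.91 Å long (bond order 0.56), O5-N1 is 2.10 Å long (0.38). At 56% of that stretch the path is not yet at its end: the energy there lies 15.3 kcal/mol above the minimum at the product end of the path. The step comes out with a reaction energy in electronic energy between the minima at the two ends of the path at B3LYP-D3(BJ)/def2-SVP in the gas phase that comes to 21.8 kcal/mol. With the geometries unchanged, a better level, ωB97M-V/def2-TZVP, gives this step a reaction energy of +13.4 kcal/mol.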